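`C[Si](C)(C)O[C@H:3]1[CH:1]=[CH:9][O:2]1`

The bonds to track are O2-C3, O2-C9, C1-C3 and C9-C1, all inside `C[Si](C)(C)O[C@H:3]1[CH:1]=[CH:9][O:2]1>>C[Si](C)(C)O/[CH:3]=[CH:1]/[CH:9]=[O:2]`. As drawn, from left to right, this step is a four-electron ring opening of a 2H-oxete.

The reactant is a four-membered ring with one oxygen and three carbons. Going round it, O2 is joined to C3, C3 to C1, C1 to C9 by the ring's double bond, and C9 back to O2. C3 is the saturated ring carbon. It carries one hydrogen and a trimethylsilyloxy group, which puts two oxygens on this carbon: ring atom O2 and the oxygen of the silyl ether. C3 is also a stereocentre as drawn. C1 and C9 each carry one hydrogen and nothing else beyond the ring. O2 has no substituent of its own and simply bridges C3 and C9. The silicon with its three methyl groups stands outside the set of changing bonds, and so does the oxygen that links it to C3. No atom enters or leaves, so reactant and product are isomers.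

Now the changes. O2-C3 breaks, and it is the one bond lost. C1-C3 rises to a double bond. C9-C1 drops to a single bond. O2-C9 rises to a double bond.

What is new in the product is an open chain, an unsaturated aldehyde with O2 as the carbonyl oxygen on C9. The new double bond between C1 and C3 is drawn trans, with the silyloxy oxygen and C9 on opposite sides, and the stereocentre at C3 is gone.

Barriers from the reactant at its lowest located minimum, in electronic energy, in the gas phase, on geometries optimised at B3LYP-D3(BJ)/def2-SVP. 15.7 kcal/mol at M06-2X/def2-TZVP, 13.4 kcal/mol at ωB97M-V/def2-TZVP: this step's barrier moves by -2.3 kcal/mol between the two. The 206 steps of its class computed alike show -2.7 kcal/mol in the median for that change, eight of ten between -3.1 kcal/mol and -2.3 kcal/mol: this step lies at the upper edge of that span. Add the class's median to a barrier at M06-2X/def2-TZVP: in eight of ten or more of these steps the sum lay within 0.4 kcal/mol of the barrier at ωB97M-V/def2-TZVP; on a next step of the class allow for as much. Tried on this step: 13.0 kcal/mol expected, 13.4 kcal/mol found at ωB97M-V/def2-TZVP: off by 0.4 kcal/mol, inside the allowance.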